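`COC(=O)[CH:5]=[N+:8]=[N-:9].FC(F)(F)[C:3]#[N:4]`

The bonds to make are C5-C3 and N9-N4, none has to break outright, and the reaction that asks for them is `COC(=O)[CH:5]=[N+:8]=[N-:9].FC(F)(F)[C:3]#[N:4]>>COC(=O)[C@@H:5]1[N:8]=[N:9][N:4]=[C:3]1C(F)(F)F`. The step drawn here, read from left to right, is a 1,3-dipolar cycloaddition of a diazo compound to a nitrile.

The diazo compound is methyl diazoacetate, `COC(=O)[CH:5]=[N+:8]=[N-:9]`. Its carbon C5 carries one hydrogen and the methyl ester group, and it is drawn with a double bond to N8. N8 carries the formal plus charge and is drawn with a double bond to the end nitrogen N9, which carries the formal minus charge. The three atoms in a row, C5, N8 and N9, are the reacting part of this molecule. The nitrile is trifluoroacetonitrile, `[N:4]#[C:3]C(F)(F)F`. Its carbon C3 is joined to N4 by a triple bond and also carries the trifluoromethyl group, while N4 carries nothing else. C3 and N4 are the two reacting atoms of this partner.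

Two bonds form in this step. C5-C3 joins the diazo carbon to the nitrile carbon. N9-N4 joins the end nitrogen of the diazo unit to the nitrile nitrogen. C5-N8 drops to a single bond. C3-N4 drops to a double bond. N8-N9 is drawn as a double bond on both sides of the arrow.

The product is `COC(=O)[C@@H:5]1[N:8]=[N:9][N:4]=[C:3]1C(F)(F)F`. What is new in it is a five-membered ring of C5, N8, N9, N4 and C3, with no formal charge on any atom. C5 now bears its hydrogen and the ester group and is a stereocentre as drawn, C3 bears the trifluoromethyl group, and the three ring nitrogens bear no group.

In this class two molecules meet at the saddle point; level, geometries and harmonic frequencies: B3LYP-D3(BJ)/def2-SVP, gas phase; both barriers count from the separated molecules. Vibrations keep half a quantum each even at absolute zero: the zero-point energy; its change on the way to the saddle point goes into the barrier. The barrier goes from 12.8 kcal/mol in electronic energy to 13.9 kcal/mol with zero-point energy: by +1.1 kcal/mol. In the 47 reactions counted for this class the median correction is +1.4 kcal/mol, four in five from +0.9 kcal/mol to +1.8 kcal/mol. Adding 1.4 kcal/mol to the electronic barrier of each of these reactions gave the one with zero-point energy to within 0.5 kcal/mol in at least four cases in five: the margin to keep. This reaction's own sum, 14.2 kcal/mol, misses the computed 13.9 kcal/mol by 0.3 kcal/mol: inside the margin.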